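For `CC(=O)[N-:3][N+:7](C)=[CH2:5].COC(=O)O[CH:9]=[CH2:4]>>COC(=O)O[C@H:9]1[N:3](C(C)=O)[N:7](C)[CH2:5][CH2:4]1`, which bonds have to be made and broken, and how far along its path does the saddle point lie?

Start with the bonds, reading them off the labels. Two bonds form: C5-C4 and N3-C9. C5-N7 drops to a single bond, and C4-C9 drops to a single bond. None of the bonds drawn in the two partners breaks outright, so both molecules stay whole and end up joined to each other at two places.

As drawn, from left to right, this step is a 1,3-dipolar cycloaddition of an azomethine imine to an alkene.

Now take the partners one at a time and see what sits on each reacting atom. The azomethine imine, `[CH2:5]=[N+:7](C)[N-:3]C(C)=O`, has a chain of three reacting atoms: N3, N7 and C5. N3 is an end of that chain. It carries the formal negative charge and an acetyl group, whose carbonyl carbon is bonded directly to N3. N7 stands in the middle, carries the formal positive charge and bears a methyl group. C5 is the other end of the chain, a methylene end with two hydrogens and no further group.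

The alkene, `[CH2:4]=[CH:9]OC(=O)OC`, offers two reacting atoms. C4 is its methylene end, with two hydrogens and no further group. C9 bears one hydrogen and an oxygen. That oxygen links C9 to a carbonyl carbon, which in turn bears a methoxy group, and the whole substituent on C9 is a methyl carbonate group.

As drawn, the pairing joins the two methylene ends, C5 and C4, and it joins N3, the acetyl-bearing nitrogen, to C9, the carbon that bears the oxygen.

The product, `COC(=O)O[C@@H:9]1[CH2:4][CH2:5][N:7](C)[N:3]1C(C)=O`, is a saturated five-membered ring of three carbons and two adjacent nitrogens. Walking round it from C9, one meets N3, N7, C5 and C4, and then C9 again. N3 is now bonded to three atoms: N7, C9 and the acetyl carbon. N7 is bonded to N3, C5 and its methyl carbon. C5 and C4 are both methylene groups of the ring. C9 keeps its hydrogen and its methyl carbonate group, and it is drawn as a stereocentre. Both formal charges are gone. The transition state of this step has the exo shape.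

How far a bond has come means the share that it has made of its change in Wiberg bond order between the path's two ends; energies are electronic, at B3LYP-D3(BJ)/def2-SVP, in the gas phase, counted from the complex of the two partners. This step's barrier is 9.2 kcal/mol and its reaction energy -39.2 kcal/mol. At the saddle point C5-C4 measures 2.22 Å (bond order 0.35) and N3-C9 measures 2.27 Å (bond order 0.26). 31%: so far, on the mean, the two forming bonds have come at the saddle point; over 120 steps of the class, computed alike, the median is 31%, and the middle eight tenths run from 27% to 34%: this step lies inside that span. Halved at the median of their reaction energies, -37.5 kcal/mol, these steps show a median of 31% at the saddle points of the more downhill half and of 32% in the other half: in this class the two halves do not part clearly; this step is of the more downhill half. Three classes, computed alike and ordered by their median reaction energies, each with that median and, behind it, the median of how far the bonds have come at its saddle points: this step's class, 120 steps: -37.5 kcal/mol, 31%; a Claisen-type [3,3]-sigmatropic rearrangement of an allyl vinyl or allyl aryl ether, sulfide or amine, 2,117 steps: -16.3 kcal/mol, 44%; a [2+2] cycloreversion of a beta-lactam to an alkene and an isocyanate, 34 steps: +13.8 kcal/mol, 66%.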